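In the reaction drawn as `CC[S:6][O:4][CH2:3][C:1]#[CH:7]>>CC[S@@:6]([CH:7]=[C:1]=[CH2:3])=[O:4]`, C7-S6 forms and C3-O4 breaks. As drawn, from left to right, this step is a [2,3]-sigmatropic rearrangement of a propargylic sulfenate to an allenyl sulfoxide. The reactant, `[CH:7]#[C:1][CH2:3][O:4][S:6]CC`, is an open chain. An ethyl group stands on S6, S6 holds O4 by a single bond, and O4 is joined to C3, a methylene carbon with two hydrogens. C3 is bonded to C1, and C1 and C7 share a triple bond, with one hydrogen on C7 at the end of the chain. In the product, `[CH2:3]=[C:1]=[CH:7][S@@:6](=[O:4])CC`, S6 carries the ethyl group, O4 and C7, and it is drawn as a stereocentre with a defined configuration. O4-S6 rises to a double bond. C1-C3 rises to a double bond as well. C7-C1, triple on the reactant side, is drawn double on the product side, and C1 stands between two double bonds, with C3 as a methylene end. The reacting atoms form a ring of five atoms at the transition state. The energies are electronic, in the gas phase; by reaction energy is meant the difference between the reactant and the product, each at its lowest located minimum; the geometries come from B3LYP-D3(BJ)/def2-SVP and stay the same at both levels. This step's reaction energy reads 4.4 kcal/mol at B3LYP-D3(BJ)/def2-SVP and -8.0 kcal/mol at B3LYP-D3(BJ)/def2-TZVP: the reaction energy shifts by -12.4 kcal/mol; so the reaction energy changes sign with the level. Within the class, over 89 counted steps, the median shift is -11.8 kcal/mol, with eight of ten between -12.8 kcal/mol and -11.3 kcal/mol; this step, one of those counted, lies inside that span. With a further step of this class in hand, take 11.8 kcal/mol off its reaction energy at B3LYP-D3(BJ)/def2-SVP to estimate the one at B3LYP-D3(BJ)/def2-TZVP, usually to within 1.0 kcal/mol, as far as that span reaches from the median; what the margin covers is the shift's spread among the counted steps, not the error of either level. On this step: 4.4 kcal/mol less 11.8 kcal/mol gives -7.4 kcal/mol; the calculation at B3LYP-D3(BJ)/def2-TZVP has -8.0 kcal/mol, 0.6 kcal/mol away, inside the margin.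

How often such an estimate holds was counted on some computed cases of the class; for further cases it may hold less often.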